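At the saddle point of `Clc1ccc([CH:4]=[N+:1]=[N-:5])cc1.COC(=O)[C:7]#[C:8]C(F)(F)F>>COC(=O)[C:7]1=[C:8](C(F)(F)F)[N:5]=[N:1][C@@H:4]1c1ccc(Cl)cc1`, the reacting atoms C4, N1, N5, C8 and C7 form a ring of five atoms. The step drawn here, read from left to right, is a 1,3-dipolar cycloaddition of a diazo compound to an alkyne. The diazo compound `Clc1ccc([CH:4]=[N+:1]=[N-:5])cc1` is a substituted diazomethane: C4 carries one hydrogen and a benzene ring with a chlorine atom para to C4. C4 is double-bonded to N1, the inner nitrogen, which bears the formal positive charge. N1 is double-bonded to N5, the terminal nitrogen, which bears the formal negative charge. The alkyne `COC(=O)[C:7]#[C:8]C(F)(F)F` is a methyl ester of a trifluorinated butynoic acid. A triple bond joins its two alkyne carbons, C7 carries the ester group, and C8 carries the trifluoromethyl group. Neither alkyne carbon has a hydrogen. Two bonds form in this step: C4-C7 joins the diazo carbon to the carbon bearing the ester group, and N5-C8 joins the terminal nitrogen to the carbon bearing the trifluoromethyl group. C4-N1 drops to a single bond. C7-C8 drops to a double bond. N5-N1 is drawn as a double bond on both sides of the arrow. The product `COC(=O)[C:7]1=[C:8](C(F)(F)F)[N:5]=[N:1][C@@H:4]1c1ccc(Cl)cc1` has a new ring of three carbons and two nitrogens and carries no formal charges. In it, C4 has four single bonds, to its hydrogen, the chlorinated benzene ring, N1 and C7, and it is drawn with a defined configuration. Counted from the separated molecules; in this class two molecules meet at the saddle point; all at B3LYP-D3(BJ)/def2-SVP in the gas phase, the geometries and harmonic frequencies too. The energy that vibrations keep at absolute zero, the zero-point energy, differs between starting point and saddle point: that difference is added. In electronic energy 2.1 kcal/mol, with zero-point energy 3.0 kcal/mol: this reaction's correction comes to +0.9 kcal/mol. 227 reactions counted for the class: a median correction of +0.8 kcal/mol, four in five between +0.5 kcal/mol and +1.2 kcal/mol. Adding 0.8 kcal/mol to the electronic barrier of each of these reactions gave the one with zero-point energy to within 0.4 kcal/mol in at least four cases in five: the margin to keep. 2.1 kcal/mol plus 0.8 kcal/mol makes 2.9 kcal/mol; computed: 3.0 kcal/mol; the gap, 0.1 kcal/mol, lies inside the margin.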